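`CSc1ccc([N:3]=[N+:6]=[N-:9])cc1.N#C/[CH:8]=[CH:5]/C#N`

Each reacting carbon in this step bears one cyano group and one hydrogen, the reacting nitrogen N3 bears a benzene ring, and the reacting nitrogen N9 bears no group at all: `CSc1ccc([N:3]=[N+:6]=[N-:9])cc1.N#C/[CH:8]=[CH:5]/C#N>>CSc1ccc([N:3]2[N:6]=[N:9][C@H:5](C#N)[C@H:8]2C#N)cc1`. As drawn, from left to right, this step is a 1,3-dipolar cycloaddition of an azide to an alkene.

Two molecules stand on the left. `CSc1ccc([N:3]=[N+:6]=[N-:9])cc1` is the azide, a chain of three nitrogens, N3, N6 and N9, and its benzene ring carries a methylthio group at the position opposite N3. The chain is drawn with a double bond from N3 to N6 and another from N6 to N9, with a positive formal charge on N6 and a negative formal charge on N9. `N#C/[CH:8]=[CH:5]/C#N` is the alkene, two carbons, C5 and C8, joined by a double bond, with the two cyano groups drawn trans across it.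

One molecule stands on the right, `CSc1ccc([N:3]2[N:6]=[N:9][C@H:5](C#N)[C@H:8]2C#N)cc1`. Two bonds are new: N3-C8 forms and N9-C5 forms. C8-C5 drops to a single bond. The product holds a five-membered ring whose atoms run N3, N6, N9, C5, C8. N3 and N6 are single-bonded in this ring, and the formal charges of the azide are gone. C5 and C8 are both drawn as stereocentres, each with a defined configuration. Every atom of the two molecules on the left stands in the product.

One set of geometries, optimised at B3LYP-D3(BJ)/def2-SVP, serves both levels; electronic energies in the gas phase are used throughout; reaction energies are differences between the separate, relaxed molecules of the two sides. The reaction energy of this step is -17.2 kcal/mol at M06-2X/def2-TZVP, -21.1 kcal/mol at ωB97M-V/def2-TZVP; the shift is -3.9 kcal/mol. Over 636 counted steps of this class, the median shift is -3.4 kcal/mol, with eight of ten between -4.0 kcal/mol and -2.8 kcal/mol; among those counted, this step lies inside that span. For a further step in this class, the class's rule gives its reaction energy at ωB97M-V/def2-TZVP as the one at M06-2X/def2-TZVP less 3.4 kcal/mol, with a margin of 0.6 kcal/mol (how far the span above reaches from its median); such a margin covers the move from one level to the other and says nothing of the error left at the second. Worked on this step, -17.2 kcal/mol less 3.4 kcal/mol makes -20.6 kcal/mol, where ωB97M-V/def2-TZVP gives -21.1 kcal/mol; 0.5 kcal/mol apart, inside the margin.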